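Exam question: for the reaction `CC[CH:9]=[N+:5]=[N-:8].C/[CH:7]=[CH:6]\C=O>>CC[C@@H:9]1[N:5]=[N:8][C@H:6](C=O)[C@@H:7]1C`, which bonds change, in what sequence, and how high is the barrier?

Answer. At the reactant end of the path there are two separate molecules. One is `CC[CH:9]=[N+:5]=[N-:8]`: an ethyl group sits on C9, C9 is doubly bonded to N5, and N5 is doubly bonded to N8, with a formal positive charge on N5 and a formal negative charge on N8. The other is `C/[CH:7]=[CH:6]\C=O`: C7 carries a methyl group, C6 carries the carbonyl group, and C7-C6 is the double bond between them. As drawn, from left to right, this step is a 1,3-dipolar cycloaddition of a diazo compound to an alkene.

The drawn product `CC[C@@H:9]1[N:5]=[N:8][C@H:6](C=O)[C@@H:7]1C` holds a ring of five atoms, running C9, N5, N8, C6, C7 and back to C9. The ethyl group stays on C9, the methyl group on C7 and the carbonyl group on C6. Two bonds form: C9-C7 closes one side of the ring and N8-C6 closes the other. C9-N5 drops to a single bond, and C7-C6 drops to a single bond as well. N5-N8 is drawn double on both sides.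

With the structures read, the path comes next. The level is B3LYP-D3(BJ)/def2-SVP in the gas phase, the energies are given in electronic energy and a barrier is counted from the complex of the two partners, unless something else is named. The bond orders are of Wiberg's kind, in the IAO basis. The atoms to watch are C9 with C7 and N8 with C6, and in the calculation the point at 2% of the stretch of the path in which the bonds change has an electronic energy at B3LYP-D3(BJ)/def2-SVP in the gas phase of 4.7 kcal/mol above the complex of the two partners, with 2.68 Å for C9-C7 (bond order 0.08), 2.78 Å for N8-C6 (0.04).

Where on the path does the transition state lie? The transition state is reached at 37% of the stretch of the path in which the bonds change. Is that transition state early or late? Early or late is judged here by the bond orders: on average the two forming bonds have come 31% of their way at the transition state (early under 40%, late over 60%), which makes it early; the place on the way, in per cent of the stretch, is a second measure. How high does it stand? The calculation gives an 11.7 kcal/mol barrier at B3LYP-D3(BJ)/def2-SVP in the gas phase, in electronic energy, above the complex of the two partners, and beside it stands a 13.9 kcal/mol barrier at ωB97M-V/def2-TZVP//B3LYP-D3(BJ)/def2-SVP in the gas phase, in electronic energy, above the complex of the two partners.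

The reacting atoms form a ring of five atoms at the transition state, and its shape is s-cis: the oxygen of the carbonyl group on C6 stands on the same side of its bond to C6 as the double bond C7-C6.

Which of the two new bonds has come further at the transition state? C9-C7 is further along than N8-C6 at the transition state. Do the two new bonds change together or one after the other? Along the path C9-C7 changes before N8-C6. At what place in the stretch does each one reach the midpoint of its change? C9-C7 has made half of its change by 41% of the stretch of the path in which the bonds change, and N8-C6 has made half of its change by 65% of that stretch. The path has a single stage.

Back at C9 with C7 and N8 with C6, the computed path continues: the point at 75% of the stretch of the path in which the bonds change has an electronic energy at B3LYP-D3(BJ)/def2-SVP in the gas phase of 6.9 kcal/mol below the complex of the two partners, with 1.62 Å for C9-C7 (bond order 0.91), 2.08 Å for N8-C6 (0.57). In the calculation, at 75% of that stretch the path is not yet at its end: the energy there lies 14.9 kcal/mol above the minimum at the product end of the path. The step has a reaction energy of -21.8 kcal/mol at B3LYP-D3(BJ)/def2-SVP in the gas phase, in electronic energy, between the minima at the two ends of the path. On the same geometries the more reliable ωB97M-V/def2-TZVP gives this step a reaction energy of -30.0 kcal/mol.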